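On seeing the structures, the forecaster thought of the acetyl group and the two oxygens it could bond to. The step as drawn is `C[C:8](=O)[O:3]/[C:1](C)=[C:2](/c1ccco1)[C:9](C(F)(F)F)=[O:6]>>C[C:8](=O)[O:6]/[C:9](C(F)(F)F)=[C:2](/c1ccco1)[C:1](C)=[O:3]`.

The step drawn here, read from left to right, is a 1,5-shift of an acyl group between the two oxygens of an enol ester of a 1,3-dicarbonyl compound.

The drawing can be read atom by atom. In the left-hand structure the acetyl group stands on O3, and O3 is attached to C1. C1 carries a methyl group and is doubly bonded to C2. C2 bears the furan ring and is joined to C9, which carries the trifluoromethyl group and the ketone oxygen O6. In the right-hand structure the acetyl group stands on O6. O6-C8 forms and O3-C8 breaks. C9-C2 and C1-O3 each rise to a double bond, while O6-C9 and C2-C1 each drop to a single bond.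

From these structures alone, a forecast can be built in a few moves. The forecaster pictured a cyclic transition state in which C8 would be roughly tetrahedral and partly bonded to both oxygens. It reasoned that a stepwise ionic process should be unlikely in the gas phase, since a separated acylium and enolate pair would find no stabilization there. The forecaster argued that the trifluoromethyl group on C9 would make O6 a poorer nucleophile. It concluded that the forming bond O6-C8 should be somewhat longer than the breaking bond O3-C8 at the transition state. The forecaster judged that the overall geometry would still be close to symmetric, and that the transition state should be central. For the energy, the forecaster reasoned that the acetyl carbonyl would lose much of its conjugation and that the ring would have to organize. It argued that the cyclic framework and the chelate-like arrangement would offset part of that cost. The forecaster inferred a single figure for the barrier from these considerations.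

The geometry comes up for examination next, beginning with the bond that must break. The path starts with O3-C8 measuring 1.38 Å at the reactant end of the path. The saddle point has O3-C8 measuring 1.77 Å at the transition state. The forecast of 1.82 Å for O3-C8 was 0.05 Å too long, which counts as a hit.

The bond that must form is treated the same way. The path ends with O6-C8 measuring 1.40 Å at the product end of the path, and the saddle point has O6-C8 measuring 1.78 Å at the transition state. The forecast of 1.95 Å for O6-C8 was 0.17 Å too long. O6-C8 at the transition state, 1.78 Å, and O3-C8, 1.77 Å, are about the same.

Distances alone leave open how far the electronic change has gone, and for that question bond orders are the measure used in this discussion. Here bond orders are Wiberg bond orders in the IAO basis and charges are IAO charges, at B3LYP-D3(BJ)/def2-SVP. The two bonds to the acetyl carbon show an O6-C8 bond order of 0.43 at the transition state and an O3-C8 bond order of 0.44. The carbon frame between the oxygens shows a C9-C2 bond order of 1.37 and a C2-C1 bond order of 1.25. Its two carbon-oxygen bonds show a C1-O3 bond order of 1.46 and an O6-C9 bond order of 1.42.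

Charge can be followed along the path at the two atoms of the breaking bond. These atoms start with -0.33 e on O3 at the reactant end of the path and 0.54 e on C8. The saddle point has -0.38 e on O3 at the transition state and 0.55 e on C8.

How far along the path does the saddle point stand? The two forming and breaking bonds have made 50% of their change in bond order on average, with a synchronicity of 0.90 at the transition state. The blind forecast that the transition state would be central holds: this is a central transition state.

The energy of the step remains to be discussed, and its convention has to be fixed beforehand: barriers are counted from the minimum at the reactant end of the path; unless something else is named they are given in electronic energy, in the gas phase, at ωB97M-V/def2-TZVP//B3LYP-D3(BJ)/def2-SVP. The two ends of the path are separated by a reaction energy of 0.5 kcal/mol in electronic energy between the minima at the two ends of the path at ωB97M-V/def2-TZVP//B3LYP-D3(BJ)/def2-SVP in the gas phase. The effect of a surrounding continuum can be stated for two media. Going from the gas phase to the SMD (solvation model based on density) continuum model of toluene at B3LYP-D3(BJ)/def2-SVP, in electronic energy, moves the barrier, counted from the reactant at its lowest located minimum, by 0.1 kcal/mol, which counts as about the same. Going from the gas phase to the SMD (solvation model based on density) continuum model of acetonitrile at B3LYP-D3(BJ)/def2-SVP, in electronic energy, moves the barrier, counted from the reactant at its lowest located minimum, by 0.2 kcal/mol, which counts as about the same.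

The height of the barrier itself can then be compared across the functionals and basis sets applied to one set of structures. Keeping the structures of the saddle point and of the minima on both sides as B3LYP-D3(BJ)/def2-SVP gave them, the barrier in electronic energy above the minimum at the reactant end of the path in the gas phase is 12.0 kcal/mol at B3LYP-D3(BJ)/def2-SVP, 11.8 kcal/mol at B3LYP-D3(BJ)/6-31G(d), 16.4 kcal/mol at M06-2X/6-31G(d), 14.8 kcal/mol at ωB97X-D/def2-SVP and 14.2 kcal/mol at ωB97M-V/def2-TZVP. The blind forecast of 27.0 kcal/mol for the barrier in electronic energy above the minimum at the reactant end of the path at ωB97M-V/def2-TZVP//B3LYP-D3(BJ)/def2-SVP in the gas phase was 12.8 kcal/mol too high.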